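`CO[C:7](CCC/[CH:5]=[CH:6]/[CH:3]=[CH2:9])=[CH2:2]`

A methoxy group and a tether of three methylene units sit on C7 in the reaction `CO[C:7](CCC/[CH:5]=[CH:6]/[CH:3]=[CH2:9])=[CH2:2]>>CO[C@:7]12CCC[C@@H:5]1[CH:6]=[CH:3][CH2:9][CH2:2]2`. As drawn, from left to right, this step is an intramolecular Diels-Alder reaction. The reactant is an open chain with no ring. C7 bears the oxygen of the methoxy group and the tether, and it is double-bonded to C2, a terminal methylene carbon. The other end of the tether is attached to C5, which bears one hydrogen and is double-bonded to C6. C6 and C3 each bear one hydrogen and are joined by a single bond as drawn, and C3 is double-bonded to C9, a second terminal methylene carbon. C5, C6, C3 and C9 make up the diene, and C7 and C2 make up the alkene partner. The tether links C5 at one end of the diene to C7 of the alkene, and both partners therefore belong to one molecule. C6, C3, C9 and C2 carry no group other than hydrogen. Two bonds form: C9-C2 joins the two methylene carbons, and C5-C7 joins the two tethered carbons. C2-C7 drops to a single bond, and so do C9-C3 and C6-C5. C3-C6 rises to a double bond. The product `CO[C@@:7]12[CH2:2][CH2:9][CH:3]=[CH:6][C@H:5]1CCC2` has two new rings sharing the C5-C7 bond: a six-membered carbocycle that holds the C3-C6 double bond, and a five-membered carbocycle closed by the tether. At this ring fusion, C7 bears the methoxy group and no hydrogen, while C5 bears one hydrogen. The geometries come from B3LYP-D3(BJ)/def2-SVP; the barriers, electronic energies in the gas phase, count from the reactant at its lowest located minimum. At B3LYP-D3(BJ)/def2-SVP this step's barrier is 28.2 kcal/mol, at ωB97M-V/def2-TZVP 32.6 kcal/mol: a move by +4.4 kcal/mol. The class's own record, 329 steps computed alike: a median move of +5.0 kcal/mol, eight of ten from +4.1 kcal/mol to +6.1 kcal/mol: this step lies inside that span. What to allow for on a next step of this class computed alike: 1.1 kcal/mol around the barrier at B3LYP-D3(BJ)/def2-SVP with the class's median added, as in eight of ten or more of these steps. Held against this step: the sum, 33.2 kcal/mol, lies 0.6 kcal/mol from the barrier at ωB97M-V/def2-TZVP, 32.6 kcal/mol: inside the allowance.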